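Which bonds change, between which labelled atoms, in `CC(C)=[C:2]1[O:1][C:5](=O)[C@@H:7]1c1ncco1>>CC(C)=[C:2]=[CH:7]c1ncco1.O=[C:5]=[O:1]`, and what sits at those atoms? As drawn, from left to right, this step is a loss of carbon dioxide from a 4-alkylidene beta-lactone to an allene. C2 carries an exocyclic double bond to a carbon that bears two methyl groups, and it is also bonded to O1 and C7. C7 bears one hydrogen and an oxazole ring, attached through the ring carbon that stands between the nitrogen and the oxygen of the oxazole. C5 is a carbonyl carbon: it carries a doubly bonded oxygen and is joined to O1 and C7. These bonds close a four-membered ring of C2, O1, C5 and C7 in the drawn reactant. Two bonds of this ring break, C7-C5 and O1-C2. The bond C7-C2 rises to a double bond, and C2 becomes the central carbon of the allene, with a double bond on each side. The bond C5-O1 also rises to a double bond, and C5 departs with O1 and its carbonyl oxygen as carbon dioxide. A barrier is counted from the reactant at its lowest located minimum; barriers are told in electronic energy, at B3LYP-D3(BJ)/def2-SVP; every structure stays as optimised in the gas phase; a solvent model changes the energy alone. For this step the calculation gives a barrier of 43.3 kcal/mol in the gas phase and of 42.4 kcal/mol in a conductor-like polarizable continuum model of toluene: the change of medium shifts the barrier by -0.9 kcal/mol. Taking the 60 counted steps of the class together, the median shift of the barrier is -1.1 kcal/mol; eight of ten lie between -1.9 kcal/mol and -0.2 kcal/mol; this step is one of the counted; it lies within that span. Should a further step of the class come up, the estimate of the barrier in the conductor-like model of toluene is the value in the gas phase less 1.1 kcal/mol; the margin on that is 0.9 kcal/mol (so far does the span reach from its median); that margin is on the change of medium alone; the margin of this class is larger than half of its median shift (0.9 kcal/mol against 1.1 kcal/mol): in eight of ten counted steps the barrier shifts the same way, by -1.9 kcal/mol at one end and -0.2 kcal/mol at the other. With this step's own numbers the rule reads 43.3 kcal/mol less 1.1 kcal/mol, or 42.2 kcal/mol; the calculation in the conductor-like model of toluene gives 42.4 kcal/mol, and that leaves 0.2 kcal/mol, inside the margin; without the 1.1 kcal/mol of the rule the gap is 0.9 kcal/mol.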